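The drawing `N[c:6]1[nH][c:9](N)[c:3](O)[cH:4]1>>N[C@:6]12N[C@@:9]1(N)[C:3](O)=[CH:4]2` places an amino group on C6 and another on C9, a hydroxyl group on C3 and a hydrogen on C4. The bonds that change in this step: a carbon-carbon bond forms, an aromatic carbon-carbon bond becomes a double bond, two aromatic carbon-carbon bonds become single bonds and two aromatic carbon-nitrogen bonds become single bonds; the members of its class, steps that start from one molecule, drawn from two public data sets and recomputed here, share this pattern. Of a structure only the changing bonds, and which of them have an atom in common, decide on membership; 9 non-hydrogen atoms is the largest member's size. The reactant is a pyrrole: a five-membered ring of four carbons and one nitrogen, and that nitrogen carries a hydrogen. The ring runs from the nitrogen to C6, C4, C3 and C9 and back to the nitrogen, so the two amino-bearing carbons are both bonded to it and are not bonded to each other. The hydroxyl-bearing C3 is the neighbour of C9, and the hydrogen-bearing C4 is the neighbour of C6. C9-C6 forms, joining the two amino-bearing carbons. C9-C3 drops to a single bond, and C6-C4 drops to a single bond. C3-C4 rises to a double bond. The product, an isomer of the reactant, is bicyclic: the new C9-C6 bond is shared by a three-membered ring, closed by the nitrogen, and a four-membered ring of C6, C9, C3 and C4. C6 now bears its amino group, the ring nitrogen, C9 and C4, all by single bonds, and C9 bears its amino group, the ring nitrogen, C6 and C3 in the same way. C3 bears the hydroxyl group and C4 the hydrogen, each on a carbon of the new double bond, and C6 and C9 are both drawn as stereocentres. Both barriers count from the minimum at the reactant end of the path, at B3LYP-D3(BJ)/def2-SVP, with geometries and harmonic frequencies of that level, as an ideal gas at 298.15 K and 1 atm; in this class one molecule passes through the saddle point. Zero-point energy, thermal enthalpy and entropy all change on the way up; the first two changes, and minus the temperature times the third, make the electronic barrier a free energy of activation. -1.6 kcal/mol: that is the correction of this step, whose barrier is 83.1 kcal/mol in electronic energy and 81.5 kcal/mol in free energy. Over 58 counted steps of the class: a median correction of -1.8 kcal/mol, -2.8 kcal/mol to -0.9 kcal/mol for four in five; this step's correction lies inside that range. With only the electronic barrier of a further step in hand: take off 1.8 kcal/mol, keep 1.0 kcal/mol as margin; at least four of five counted steps lay inside. Here: 83.1 kcal/mol less 1.8 kcal/mol leaves 81.3 kcal/mol, against 81.5 kcal/mol computed: 0.2 kcal/mol apart, inside the margin.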